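`CC(C[CH:7](C)C)[CH:6]=[O:8]`

The question is which bonds between C7, C6, O8 and H7 are made and broken in `CC(C[CH:7](C)C)[CH:6]=[O:8]>>CC1C[C:7](C)(C)[CH:6]1[OH:8]`, and how high the barrier of this step is. In this step a carbon-carbon bond forms, a hydrogen-oxygen bond forms, a carbon-hydrogen bond breaks and a carbon-oxygen double bond becomes a single bond; the steps of its class, steps that start from one molecule, taken from two public data sets and computed anew, all share this pattern of bonds between the same elements. For the class it counts which bonds change and which of them share an atom, nothing else in the molecule; no member has more than 10 non-hydrogen atoms. The new bonds are C7-C6 and O8-H7; C7-H7 breaks, and C6-O8 drops to a single bond. The reactant is an open-chain saturated aldehyde with two branch points. C6 is the aldehyde carbon: it carries O8, one hydrogen and a neighbouring carbon that bears a methyl group. That neighbouring carbon is joined through a methylene group to C7, a tertiary carbon with two methyl groups and H7. Two carbon atoms thus separate C6 from C7 in the chain, with O8 on C6 at one end of this stretch and H7 on C7 at the other. At the saddle point the reacting atoms C7, H7, O8 and C6 form a ring of four atoms. The product is a cyclobutanol, a four-membered carbon ring with a hydroxyl group. In it C7 bears two methyl groups and is bonded to C6, and C6 bears one hydrogen and the hydroxyl group made of O8 and the former H7. On geometries from B3LYP-D3(BJ)/def2-SVP throughout: electronic energies in the gas phase, with barriers from the minimum at the reactant end of the path. This step's barrier reads 85.7 kcal/mol at M06-2X/def2-TZVP and 85.6 kcal/mol at ωB97M-V/def2-TZVP, a move by -0.1 kcal/mol. The class's own record, 100 steps computed alike: a median move of -0.4 kcal/mol, eight of ten from -1.8 kcal/mol to +0.6 kcal/mol: this step lies inside that span. From M06-2X/def2-TZVP to ωB97M-V/def2-TZVP the class hardly moves in the median, by -0.4 kcal/mol; a next step of this class computed alike is best given the allowance: 1.4 kcal/mol around its barrier at M06-2X/def2-TZVP with the median added, which held for eight of ten or more of the counted steps. With nothing added this step's barriers at M06-2X/def2-TZVP and at ωB97M-V/def2-TZVP lie 0.1 kcal/mol apart; with the median added the sum reads 85.3 kcal/mol and misses by 0.3 kcal/mol: within the allowance; on this step the median added makes the miss larger, not smaller. This step is one of the 100 steps counted.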